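`Clc1ccc([N:7]2[C:6](c3ccccc3)=[CH:2][C:8](=[O:10])[C:9]2=[O:1])cc1`

Start with the groups around the reacting atoms. A five-membered ring carries a chlorophenyl group on N7 and a phenyl group on C6, C2 bears one hydrogen, and two carbonyl groups sit side by side at C8 and C9. Here is the step as drawn: `Clc1ccc([N:7]2[C:6](c3ccccc3)=[CH:2][C:8](=[O:10])[C:9]2=[O:1])cc1>>Clc1ccc(/[N:7]=[C:6](\c2ccccc2)[CH:2]=[C:8]=[O:10])cc1.[C-:9]#[O+:1]`.

As drawn, from left to right, this step is a loss of carbon monoxide from a pyrrole-2,3-dione to an imidoylketene.

Which bonds have to change? N7-C9 and C9-C8 break, and C9 leaves with O1 as carbon monoxide. In the remaining chain, N7-C6 rises to a double bond, C2-C6 drops to a single bond and C8-C2 rises to a double bond.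

What would you make of this from the structures alone? The forecaster reasoned that C9-C8 would be a weak link because it joins two carbonyl carbons. It expected C8 to become a ketene carbon with ease once C9 departs. The forecaster argued that the nitrogen lone pair would be shared three ways, so N7-C9 should be weaker than in a simple amide. It inferred its barrier from these two weak bonds. For the overall balance, the forecaster reasoned that two sigma bonds would be traded for the triple bond of carbon monoxide, the ketene and the imine pi bond. It expected the balance to stay uphill because a ketene and free carbon monoxide should be high-energy fragments.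

So how high is the climb? For what comes now, unless something else is named, an energy here is an electronic energy at ωB97M-V/def2-TZVP on geometries from B3LYP-D3(BJ)/def2-SVP in the gas phase, and a barrier is counted from the minimum at the reactant end of the path. The calculation arrives at a 39.9 kcal/mol barrier in electronic energy above the minimum at the reactant end of the path at ωB97M-V/def2-TZVP//B3LYP-D3(BJ)/def2-SVP in the gas phase. The blind forecast of 33.0 kcal/mol for the barrier in electronic energy above the minimum at the reactant end of the path at ωB97M-V/def2-TZVP//B3LYP-D3(BJ)/def2-SVP in the gas phase came out 6.9 kcal/mol too low.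

Now keep the saddle point and change the kind of energy. With zero-point energy included, you read a 36.6 kcal/mol barrier in electronic energy with zero-point energy above the minimum at the reactant end of the path at ωB97M-V/def2-TZVP//B3LYP-D3(BJ)/def2-SVP in the gas phase. The enthalpy of activation is the difference in enthalpy between the saddle point and the reactant minimum. For this step that quantity appears as a 37.4 kcal/mol barrier in enthalpy above the minimum at the reactant end of the path at ωB97M-V/def2-TZVP//B3LYP-D3(BJ)/def2-SVP in the gas phase. The harmonic treatment brings you to a 35.0 kcal/mol barrier in free energy (harmonic, 1 atm) above the minimum at the reactant end of the path at ωB97M-V/def2-TZVP//B3LYP-D3(BJ)/def2-SVP in the gas phase. Treat the low modes differently and you have a 35.6 kcal/mol barrier in free energy (low modes after Grimme, 1 atm) above the minimum at the reactant end of the path at ωB97M-V/def2-TZVP//B3LYP-D3(BJ)/def2-SVP in the gas phase. And the standard state? The two counterparts are a 35.0 kcal/mol barrier in free energy (harmonic, 1 M) above the minimum at the reactant end of the path at ωB97M-V/def2-TZVP//B3LYP-D3(BJ)/def2-SVP in the gas phase and a 35.6 kcal/mol barrier in free energy (low modes after Grimme, 1 M) above the minimum at the reactant end of the path at ωB97M-V/def2-TZVP//B3LYP-D3(BJ)/def2-SVP in the gas phase.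

What about the level of theory? Keeping the structures of the saddle point and of the minima on both sides as B3LYP-D3(BJ)/def2-SVP gave them, the barrier in electronic energy above the minimum at the reactant end of the path in the gas phase is 40.8 kcal/mol at B3LYP-D3(BJ)/def2-SVP, 41.5 kcal/mol at M06-2X/6-31G(d), 48.2 kcal/mol at PBE0-D3(BJ)/def2-SVP and 39.9 kcal/mol at ωB97M-V/def2-TZVP. Take the shifts one at a time. In electronic energy in the gas phase, the change from B3LYP-D3(BJ)/def2-SVP to M06-2X/6-31G(d)//B3LYP-D3(BJ)/def2-SVP moves the barrier, counted from the minimum at the reactant end of the path, by 0.7 kcal/mol, which counts as about the same. In electronic energy in the gas phase, the change from B3LYP-D3(BJ)/def2-SVP to PBE0-D3(BJ)/def2-SVP//B3LYP-D3(BJ)/def2-SVP raises the barrier, counted from the minimum at the reactant end of the path, by 7.4 kcal/mol.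

Where does the step lead? The path ends with a reaction energy in electronic energy between the minima at the two ends of the path at ωB97M-V/def2-TZVP//B3LYP-D3(BJ)/def2-SVP in the gas phase that comes to 24.6 kcal/mol. The blind forecast of 8.0 kcal/mol for the reaction energy in electronic energy between the minima at the two ends of the path at ωB97M-V/def2-TZVP//B3LYP-D3(BJ)/def2-SVP in the gas phase came out 16.6 kcal/mol too low. The same minima show a reaction energy in electronic energy between the minima at the two ends of the path at B3LYP-D3(BJ)/def2-SVP in the gas phase that comes to 33.0 kcal/mol.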